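On seeing `CC[N@H+:6]([O-:9])[CH2:7]N` beside `CC[NH:6][O:9][CH2:7]N`, the forecaster thought of a shift of one carbon between two neighbours. As drawn, C7 is bonded to the positively charged N6, and N6 carries the negatively charged O9. In the product C7 is bonded to O9, and N6 and O9 are still joined. C7-N6 breaks and C7-O9 forms, all in the same step. C7 also bears an amino group, and N6 an ethyl group and a hydrogen.

What would have to be known to estimate the climb? The forecaster reasoned that C7 would bridge N6 and O9 at the saddle point, with the old bond stretched and the new one partly made. It reasoned that the migrating carbon would take on cationic character as its bond to N6 loosened. The amino group on C7 was expected to feed its lone pair into that carbon, and the forecaster concluded that this should bring the barrier down relative to a plain alkyl migration. The forecaster argued that such a stabilised carbon could be content with two long partial bonds, and it expected the forming bond to be the slightly shorter of the two. The forecaster judged the two bonds to be of comparable extension, so it expected a central transition state.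

Is there a true saddle point to speak about at all? The optimised structure has a single imaginary frequency of 726i cm-1, and the path has a single stage.

How far has the breaking bond been stretched? The starting value is needed as a reference, and the calculation has C7-N6 measuring 1.54 Å at the reactant end of the path. The saddle point then shows C7-N6 measuring 2.07 Å at the transition state. On this bond, the forecast of 2.05 Å for C7-N6 is 0.02 Å shorter than the calculated value and counts as a hit.

What of the new bond? At the saddle point the geometry has C7-O9 measuring 2.12 Å, to be set against C7-O9 measuring 1.43 Å at the product end of the path. The blind forecast of 1.95 Å for C7-O9 at the transition state is 0.17 Å shorter than the calculated value.

Lengths alone do not say how much bonding is left, and for that a definition is required: by bond order is meant the Wiberg bond order in the IAO basis, by charge the IAO charge, at B3LYP-D3(BJ)/def2-SVP. With it, the transition state carries a C7-N6 bond order of 0.30 at the transition state and a C7-O9 bond order of 0.24. Counted as progress, C7-N6 has covered 66% of the way to its product bond order, while C7-O9 has covered 20% of the way to its product bond order. Which of the two moves in the imaginary mode? There C7-N6 makes up 72% of the stretching of the two forming and breaking bonds in the imaginary mode.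

Where does the charge go? For the nitrogen the calculation finds 0.16 e on N6 at the reactant end of the path and -0.17 e on N6 at the transition state. The carbon has -0.06 e on C7 at the reactant end of the path and 0.05 e on C7 at the transition state. The oxygen has -0.71 e on O9 at the reactant end of the path and -0.69 e on O9 at the transition state.

Where along the path does the saddle point stand? The relevant average is this: on average the two forming and breaking bonds stand at 43% of their change in bond order. As to the position, the blind forecast that the transition state would be central holds: the saddle point is central.

What remains is the energy, and a convention comes with it: energies are given in electronic energy at M06-2X/def2-TZVP//B3LYP-D3(BJ)/def2-SVP in the gas phase, unless something else is named, and a barrier is counted from the minimum at the reactant end of the path. Between the two ends the computed path has a reaction energy in electronic energy between the minima at the two ends of the path at M06-2X/def2-TZVP//B3LYP-D3(BJ)/def2-SVP in the gas phase that comes to -16.2 kcal/mol. How high is the climb? The shift of C7 passes over a barrier in electronic energy above the minimum at the reactant end of the path at M06-2X/def2-TZVP//B3LYP-D3(BJ)/def2-SVP in the gas phase that comes to 56.0 kcal/mol. Against that number, the blind forecast of 24.0 kcal/mol for the barrier in electronic energy above the minimum at the reactant end of the path at M06-2X/def2-TZVP//B3LYP-D3(BJ)/def2-SVP in the gas phase lies 32.0 kcal/mol under the calculated value.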